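`C[C:4]1=[CH:8][C@H:6](Oc2ccccc2)[O:9]1`

Read from the left side of the reaction, a methyl group sits on C4, one hydrogen sits on C8, and one hydrogen and a phenoxy group sit on C6: `C[C:4]1=[CH:8][C@H:6](Oc2ccccc2)[O:9]1>>C[C:4](/[CH:8]=[CH:6]/Oc1ccccc1)=[O:9]`.

As drawn, from left to right, this step is a four-electron ring opening of a 2H-oxete.

What does the reactant consist of? C4, C8, C6 and O9 make up a four-membered ring, with O9 as its one oxygen atom. C4 and C8 share a double bond in this ring. The other three ring bonds, C8-C6, C6-O9 and O9-C4, are drawn single. C6 is the one saturated ring carbon and the stereocentre of the molecule: it bears a hydrogen, the phenoxy oxygen, O9 and C8. Two oxygen atoms are therefore bonded to C6, one in the ring and one outside it.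

Which bonds change? O9-C6 breaks. It is the one bond that breaks, and the four-membered ring opens with it. O9-C4 rises to a double bond. C8-C6 rises to a double bond. C4-C8 drops to a single bond. These three changes lie between atoms that are bonded in the reactant as well. Each hydrogen stays on its carbon, and the phenoxy group stays on C6.

What is new in the product? The new molecule, `C[C:4](=[O:9])/[CH:8]=[CH:6]/Oc1ccccc1`, is an open chain. C4 now bears the methyl group, a carbonyl oxygen O9 and C8. C8 bears one hydrogen and links C4 to C6. C6 bears one hydrogen and the phenoxy group, and it is no longer a stereocentre. The new carbon-carbon double bond is drawn trans, with C4 and the phenoxy oxygen on opposite sides.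

Both barriers count from the reactant at its lowest located minimum, at B3LYP-D3(BJ)/def2-SVP in the gas phase, with geometries and harmonic frequencies of that level; in this class one molecule passes through the saddle point. Vibrations keep half a quantum each even at absolute zero: the zero-point energy; its change on the way to the saddle point goes into the barrier. The barrier goes from 13.5 kcal/mol in electronic energy to 12.2 kcal/mol with zero-point energy: by -1.3 kcal/mol. In the 212 reactions counted for this class the median correction is -1.8 kcal/mol, four in five from -2.0 kcal/mol to -1.3 kcal/mol. A margin of 0.5 kcal/mol around the electronic barrier less 1.8 kcal/mol took in at least four in five of these reactions: keep it for a further reaction. What the median correction gives here, 11.7 kcal/mol, misses the computed 12.2 kcal/mol by 0.5 kcal/mol: inside the margin.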